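A: Take the reactant, `C=[C:4](/[C:2](N)=[N:8]/C)[CH3:3]`. C2 carries an amino group and is doubly bonded to N8, and N8 bears a methyl group. C4 stands next to C2 and carries two groups of its own: the methyl group C3 and a methylene end.

B: Which of those groups on C4 gets a new bond to N8?

A: Each of them does, one to a channel. Channel 2 is drawn as `C=[C:4](/[C:2](N)=[N:8]/C)[CH3:3]>>C=[C:4]=[C:2](N)[N:8](C)[CH3:3]`. In its product C3 is bonded to N8 and no longer to C4: C3-N8 forms and C3-C4 breaks. Channel 1 is drawn as `C/[N:8]=[C:2](\N)[C:4](C)=[CH2:9]>>C[N:8]1[CH2:9][C:4](C)=[C:2]1N`. There the methylene carbon carries the label C9: C9-N8 forms and C4-C9 drops to a single bond. The product of channel 1 holds a ring of four atoms: N8, C9, C4 and C2.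

B: And what do the two channels share?

A: In both, C2-C4 rises to a double bond and C2-N8 drops to a single bond. The amino group stays on C2 and the methyl group stays on N8 in both products.

B: The blind forecaster reasoned that channel 1 was a ring closure of the ordinary pericyclic sort with no charge separation. It thought that the amino group and the methyl group on the ring would donate into the new ring double bond. The forecaster argued that the methyl group C3 had no lone pair or pi system to assist its own transfer. It judged that an alkyl shift across three centres would be awkward in geometry and orbitals. The forecaster expected that channel 1 would have the lower barrier, and it expected a clear gap between the two.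

A: What follows is electronic energy at B3LYP-D3/TZVP in the gas phase wherever nothing else is named, with each barrier counted from the reactant as the data set optimised it on its own. The energies are the RGD1 data set's own, at B3LYP-D3/TZVP; the set assigned each saddle point to its reaction with a trained classifier and reports no path followed from any of them at a DFT level; bond orders and charges are ours, at B3LYP-D3(BJ)/def2-SVP on the data set's geometries. On the two barriers: the blind forecast that channel 1 would have the lower barrier holds: the barrier in electronic energy at B3LYP-D3/TZVP in the gas phase (above the reactant as the data set optimised it on its own) on channel 2, 96.0 kcal/mol, is higher than that on channel 1, 50.3 kcal/mol.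

B: And the distance between them?

A: The blind forecast of 24.0 kcal/mol for the gap by which channel 1 would lie below the other, both barriers taken in electronic energy at B3LYP-D3/TZVP in the gas phase (above the reactant as the data set optimised it on its own), came out 21.7 kcal/mol too small.

B: Where do the channels stand, then?

A: Channel 1 has the lower barrier of the two channels told here. The barrier in electronic energy at B3LYP-D3/TZVP in the gas phase (above the reactant as the data set optimised it on its own) of channel 2 lies 45.7 kcal/mol above that of channel 1.

B: What do the saddle points look like?

A: In both channels the reacting atoms form a ring of four atoms there. Channel 2 shows lengths of 2.04 Å for C3-N8 and 2.29 Å for C3-C4 at the transition state of channel 2. Bond orders are Wiberg bond orders in the IAO basis, at B3LYP-D3(BJ)/def2-SVP on the data set's geometries.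

B: How far have those two bonds come in bond order?

A: The two forming and breaking bonds have made 49% of their change in bond order on average at the transition state of channel 2, with a synchronicity of 0.88 at the transition state of channel 2.

B: And channel 1?

A: Its saddle point has C9-N8 measuring 2.01 Å at the transition state of channel 1. The transition state is central in both channels.

B: Last, the two products.

A: The reaction energy in electronic energy at B3LYP-D3/TZVP in the gas phase (between the molecules of the two sides, each as the data set optimised it on its own) on channel 2, 31.8 kcal/mol, is higher than that on channel 1, 25.0 kcal/mol.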